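Seeing `C1CC[CH:3]=[N+:9]([O-:7])C1.c1cc([C:2]#[CH:8])co1>>c1cc([C:2]2=[CH:8][O:7][N:9]3CCCC[C@@H:3]32)co1`, the forecaster pictured the nitrone carbon C3 and the oxygen O7 as the two termini that would add across the triple bond. As drawn, from left to right, this step is a 1,3-dipolar cycloaddition of a nitrone to an alkyne. Partner A is `[O-:7][N+:9]1=[CH:3]CCCC1`, which bears C3, O7 and N9, and partner B is `[CH:8]#[C:2]c1ccoc1`, which bears C2 and C8. In partner A, N9 carries the formal positive charge and O7 the formal negative charge, and C3 is doubly bonded to N9 inside a six-membered ring. In partner B, C2 bears the furan ring and C8 is the terminal carbon with its hydrogen. Two bonds form, C3-C2 and O7-C8. The product holds a new ring of five atoms, C2, C8, O7, N9 and C3, fused to the six-membered ring along C3-N9. C3-N9 drops to a single bond, and the triple bond C2-C8 becomes a double bond.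

The forecaster reasoned that the furan ring would act as a mild electron donor through conjugation. It mistakenly inferred that the terminal carbon C8 should then be the more electrophilic end of the alkyne and that C2 should carry more of its electron density, whereas such a donor pushes density towards C8. The nitrone carbon was mistaken for the more nucleophilic terminus of the dipole, which is in fact the oxygen, so on the forecaster's premises joining C3 to C2 should be the less natural electronic match. The forecaster argued that the furan ring on C2 and the ring around C3 would hamper that pairing further. The forecaster concluded that this regiochemical path would carry a somewhat raised barrier. The forecaster expected C3-C2 to be the longer of the two contacts at the transition state, as the harder bond to form. O7-C8, reaching a bare terminal carbon, should be the shorter contact. The forecaster reasoned that the alkyne would have to bend substantially and the nitrone would lose its planarity while the forming bonds stayed long. It concluded that the transition state should therefore sit midway along the path.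

The path has a single stage. How long are the new contacts at the saddle point? For the carbon-carbon contact, the calculation shows C3-C2 measuring 2.28 Å at the transition state and C3-C2 measuring 1.52 Å at the product end of the path. The blind forecast of 2.28 Å for C3-C2 at the transition state proved exactly right, which counts as a hit. At the oxygen terminus, the optimised geometry has O7-C8 measuring 1.93 Å and O7-C8 measuring 1.35 Å at the product end of the path. The blind forecast of 2.12 Å for O7-C8 at the transition state proved 0.19 Å too long.

Lengths alone leave open how much bonding has developed, and the electronic structure speaks to that. By bond order is meant the Wiberg bond order in the IAO basis, by charge the IAO charge, at B3LYP-D3(BJ)/def2-SVP. The two new bonds appear with a bond order of 0.30 for C3-C2 at the transition state and a bond order of 0.43 for O7-C8. The bonds of the partners stand at a bond order of 1.39 for C3-N9, a bond order of 2.39 for C2-C8 and a bond order of 1.17 for O7-N9. What share of the change have the new bonds made? C3-C2 stands at 31% of its change in bond order, and O7-C8 stands at 38% of its change in bond order. Averaged over the pair, the two forming bonds have made 34% of their change in bond order on average. The blind forecast that the transition state would be central does not hold: the transition state is early.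

The frontier orbitals of the separate partners come next. Partner A has the HOMO of partner A at -5.6 eV at B3LYP-D3(BJ)/def2-SVP and the LUMO of partner A at -0.4 eV at B3LYP-D3(BJ)/def2-SVP. Partner B has the HOMO of partner B at -6.4 eV at B3LYP-D3(BJ)/def2-SVP and the LUMO of partner B at -0.5 eV at B3LYP-D3(BJ)/def2-SVP. Pairing them across the two molecules, the gap from the HOMO of partner B to the LUMO of partner A at B3LYP-D3(BJ)/def2-SVP, 6.0 eV, is larger than the gap from the HOMO of partner A to the LUMO of partner B at B3LYP-D3(BJ)/def2-SVP, 5.1 eV. The charge on each partner can be followed as well: partner A has given up 0.10 e of charge at the transition state, and partner B has taken up 0.10 e of charge at the transition state.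

There remains the energy of the step. What follows is electronic energy at ωB97M-V/def2-TZVP on geometries from B3LYP-D3(BJ)/def2-SVP in the gas phase, with each barrier counted from the complex of the two partners, wherever nothing else is named. Between the two ends of the path stands a -39.9 kcal/mol reaction energy in electronic energy between the minima at the two ends of the path at ωB97M-V/def2-TZVP//B3LYP-D3(BJ)/def2-SVP in the gas phase. What does it cost to bring the partners into their shapes at the saddle point? On that question, the electronic distortion energy of partner A at B3LYP-D3(BJ)/def2-SVP in the gas phase, 13.2 kcal/mol, is larger than that of partner B, 12.0 kcal/mol. The attraction between the bent partners offsets part of that cost, and the balance can be written out: the 13.2 kcal/mol of electronic energy to distort partner A, the 12.0 kcal/mol of electronic energy to distort partner B and the electronic interaction energy of -16.9 kcal/mol between them add up to the barrier of 8.3 kcal/mol in electronic energy above the separated molecules at B3LYP-D3(BJ)/def2-SVP in the gas phase. For the climb out of the complex, the calculation arrives at a barrier that comes to 19.7 kcal/mol in electronic energy above the complex of the two partners at ωB97M-V/def2-TZVP//B3LYP-D3(BJ)/def2-SVP in the gas phase. The blind forecast of 17.0 kcal/mol for the barrier in electronic energy above the complex of the two partners at ωB97M-V/def2-TZVP//B3LYP-D3(BJ)/def2-SVP in the gas phase proved 2.7 kcal/mol too low.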